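Question: for the ring closure `CC(=O)[C:2]#[N+:3][O-:8].CC(=O)[C:5]#[CH:9]>>CC(=O)[c:2]1[n:3][o:8][c:5](C(C)=O)[cH:9]1`, how does the computed barrier differ from one level of theory to the next when all levels use the same optimised structures?

Two bonds have to be made: C2-C9 forms and O8-C5 forms. None is marked as breaking. The reactants are `CC(=O)[C:2]#[N+:3][O-:8]`, in which C2 carries an acetyl group and is bonded to N3, which in turn holds O8, and `CC(=O)[C:5]#[CH:9]`, in which C5 carries an acetyl group and C9 carries the hydrogen. In the drawn structures the C2-N3 triple bond drops to a double bond of the new ring, and the same holds for the triple bond C9-C5. The product `CC(=O)[c:2]1[n:3][o:8][c:5](C(C)=O)[cH:9]1` is a ring of five atoms as drawn, with one acetyl group on C2 and the other on C5, next to O8. At the saddle point the reacting atoms C2, N3, O8, C5 and C9 form a ring of five atoms.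

The saddle point, the two reactants and the product were optimised at B3LYP-D3(BJ)/def2-SVP in the gas phase. Every other level is a single point on those structures. Before any energy the convention has to be fixed: unless something else is named, an energy here is an electronic energy at B3LYP-D3(BJ)/def2-SVP in the gas phase, and a barrier is counted from the separated molecules.

What is open? What does going from the level of the geometries to each other level do to the barrier? How high is the barrier at each of them? What does each level give for the reaction energy?

The shifts come before the barriers, with the levels taken one name after another. For the other basis set with the same functional, set against B3LYP-D3(BJ)/def2-SVP, B3LYP-D3(BJ)/6-31G(d)//B3LYP-D3(BJ)/def2-SVP lowers the barrier, counted from the separated molecules, by 1.4 kcal/mol, both in electronic energy in the gas phase. Next, set against B3LYP-D3(BJ)/def2-SVP, PBE0-D3(BJ)/def2-SVP//B3LYP-D3(BJ)/def2-SVP moves the barrier, counted from the separated molecules, by 0.2 kcal/mol, which counts as about the same, both in electronic energy in the gas phase. Then, set against B3LYP-D3(BJ)/def2-SVP, ωB97X-D/def2-SVP//B3LYP-D3(BJ)/def2-SVP raises the barrier, counted from the separated molecules, by 4.4 kcal/mol, both in electronic energy in the gas phase. With the other basis set for that functional, set against B3LYP-D3(BJ)/def2-SVP, ωB97X-D/6-311+G(d,p)//B3LYP-D3(BJ)/def2-SVP raises the barrier, counted from the separated molecules, by 6.1 kcal/mol, both in electronic energy in the gas phase. Finally, set against B3LYP-D3(BJ)/def2-SVP, M06-2X/def2-TZVP//B3LYP-D3(BJ)/def2-SVP raises the barrier, counted from the separated molecules, by 6.9 kcal/mol, both in electronic energy in the gas phase.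

Now the barriers themselves, in the same order. The level of the geometries has a barrier in electronic energy above the separated molecules at B3LYP-D3(BJ)/def2-SVP in the gas phase that comes to 2.7 kcal/mol. The single points start with a barrier in electronic energy above the separated molecules at B3LYP-D3(BJ)/6-31G(d)//B3LYP-D3(BJ)/def2-SVP in the gas phase that comes to 1.3 kcal/mol. Next comes a barrier in electronic energy above the separated molecules at PBE0-D3(BJ)/def2-SVP//B3LYP-D3(BJ)/def2-SVP in the gas phase that comes to 2.9 kcal/mol. After that the calculation finds a barrier in electronic energy above the separated molecules at ωB97X-D/def2-SVP//B3LYP-D3(BJ)/def2-SVP in the gas phase that comes to 7.2 kcal/mol. There follows a barrier in electronic energy above the separated molecules at ωB97X-D/6-311+G(d,p)//B3LYP-D3(BJ)/def2-SVP in the gas phase that comes to 8.9 kcal/mol. The series closes with a barrier in electronic energy above the separated molecules at M06-2X/def2-TZVP//B3LYP-D3(BJ)/def2-SVP in the gas phase that comes to 9.7 kcal/mol.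

The reaction energies are taken level by level as well. The optimised structures yield a reaction energy in electronic energy between the separate, relaxed molecules of the two sides at B3LYP-D3(BJ)/def2-SVP in the gas phase that comes to -87.4 kcal/mol. The single points open with a reaction energy in electronic energy between the separate, relaxed molecules of the two sides at B3LYP-D3(BJ)/6-31G(d)//B3LYP-D3(BJ)/def2-SVP in the gas phase that comes to -90.9 kcal/mol. Next stands a reaction energy in electronic energy between the separate, relaxed molecules of the two sides at PBE0-D3(BJ)/def2-SVP//B3LYP-D3(BJ)/def2-SVP in the gas phase that comes to -95.4 kcal/mol. Then comes a reaction energy in electronic energy between the separate, relaxed molecules of the two sides at ωB97X-D/def2-SVP//B3LYP-D3(BJ)/def2-SVP in the gas phase that comes to -93.6 kcal/mol. The following entry is a reaction energy in electronic energy between the separate, relaxed molecules of the two sides at ωB97X-D/6-311+G(d,p)//B3LYP-D3(BJ)/def2-SVP in the gas phase that comes to -88.1 kcal/mol. The answer ends with a reaction energy in electronic energy between the separate, relaxed molecules of the two sides at M06-2X/def2-TZVP//B3LYP-D3(BJ)/def2-SVP in the gas phase that comes to -87.2 kcal/mol.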